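Start with what sits on the ring of this labelled reactant: `COC(=O)[C:1]1=[C:7](F)[N:2](C)[C:6](=[O:3])[C:9]1=[O:10]`. What hangs on it? C1 carries a methyl ester group, C7 next door carries a fluorine atom, and N2 carries a methyl group. The two remaining ring atoms, C6 and C9, are carbonyl carbons, with O3 on C6 and O10 on C9, and they are bonded to each other. How big is the ring? Walk around it and you count five atoms: C1, C7, N2, C6 and C9. Its one carbon-carbon double bond lies between C1 and C7.

Now you need the whole reaction: `COC(=O)[C:1]1=[C:7](F)[N:2](C)[C:6](=[O:3])[C:9]1=[O:10]>>COC(=O)[C:1](/[C:7](F)=[N:2]/C)=[C:9]=[O:10].[C-:6]#[O+:3]`. What has left the ring? Look at the right-hand side and you find C6 and O3 on their own as carbon monoxide, so the ring is gone. Which bonds must go for that? C6 is held in the ring by two bonds, one to N2 and one to C9, and neither is there on the right: N2-C6 breaks, and C6-C9 breaks.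

What becomes of the atoms left behind? N2 now has just C7 and its methyl group as neighbours, and N2-C7 rises to a double bond. C9 now has just C1 and O10 as neighbours, and C9-C1 rises to a double bond. C1 still carries the ester group, and C1-C7 drops to a single bond. So you are left with an open chain: C1, C9 and O10 make up a ketene, and C7 keeps its fluorine atom as the carbon of an imine whose nitrogen bears the methyl group. One ring goes in; two molecules come out.

How high does the path reach between the ring and these two fragments?

Energies are electronic, at B3LYP-D3(BJ)/def2-SVP; the barrier is counted from the minimum at the reactant end of the path; each number in a solvent rests on single points at the gas-phase geometries and is set against the gas phase; 0.5 kcal/mol or less counts as about the same. The calculation finds a barrier of 38.6 kcal/mol in the gas phase for this ring opening. Acetonitrile raises the barrier by 5.8 kcal/mol in the conductor-like model and raises it by 7.3 kcal/mol in SMD. Toluene raises the barrier by 3.2 kcal/mol in the conductor-like model and raises it by 4.5 kcal/mol in SMD. In the conductor-like model the barrier comes out 2.6 kcal/mol higher in acetonitrile than in toluene. By charge is meant the IAO charge. The labelled atoms are the five ring atoms C1, C7, N2, C6 and C9 with the carbonyl oxygens O3 and O10: N2-C6 and C6-C9 break, N2-C7 and C9-C1 rise to a double bond, C1-C7 drops to a single bond, C6-O3 rises to a triple bond, and C9-O10 is drawn double on both sides. At the transition state the labelled atoms bear 0.16 e less charge, signs aside, than at the reactant end of the path. In every 100 steps computed alike whose labelled atoms bear over 0.10 e less charge, signs aside, at the transition state, acetonitrile in the conductor-like model lowers the barrier in 31, raises it in 33 and leaves it about the same in 36: this step belongs to the 33 with the higher barrier; in SMD acetonitrile raises this step's barrier.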